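`C[C:7](Cl)=[C:8]=O.CC(C)[C:2](C)=[C:1]=O`

Which atoms join when these two ketenes combine, and what stands at each of them on the product side?

A methyl group and a chlorine sit on C7, and a methyl group and an isopropyl group sit on C2, in the step drawn as `C[C:7](Cl)=[C:8]=O.CC(C)[C:2](C)=[C:1]=O>>CC(C)[C@@:2]1(C)[C:8](=O)[C@:7](C)(Cl)[C:1]1=O`.

The step drawn here, read from left to right, is a [2+2] cycloaddition of two ketenes to a cyclobutane-1,3-dione.

The left side holds two molecules. The ketene `C[C:7](Cl)=[C:8]=O` has C7 doubly bonded to C8, and C8 is the central carbon, bonded to one oxygen. The ketene `C[C:2](=[C:1]=O)C(C)C` has C2 doubly bonded to C1, and C1 is its central carbon, also bonded to one oxygen. The right side holds one molecule, `CC(C)[C@:2]1(C)[C:1](=O)[C@@:7](C)(Cl)[C:8]1=O`. Two bonds form, each between the two ketenes. C7-C1 is a new bond from the chlorine-bearing carbon to the central carbon of the partner. C8-C2 is a new bond from the central carbon of the chlorinated ketene to the isopropyl-bearing carbon. C7-C8 drops to a single bond, and C2-C1 drops to a single bond. The four carbons C2, C8, C7 and C1 make up the ring of the product, with the carbonyl carbons C8 and C1 opposite each other. The product is drawn with a defined configuration at C2 and at C7.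

The energies are electronic, in the gas phase; each reaction energy is taken between the separate, relaxed molecules of the two sides; both levels are run on one set of geometries, from B3LYP-D3(BJ)/def2-SVP. This step's reaction energy reads -27.8 kcal/mol at B3LYP/def2-SVP and -37.2 kcal/mol at B3LYP-D3(BJ)/def2-SVP, a shift of -9.4 kcal/mol. In this class, with 52 steps counted, the same change of level shifts the reaction energy by -7.3 kcal/mol in the median, by -7.9 kcal/mol to -5.2 kcal/mol in eight of ten; this step, not one of those counted, lies under that span. Given a further step of the class, the estimate of the reaction energy at B3LYP-D3(BJ)/def2-SVP is the value at B3LYP/def2-SVP less 7.3 kcal/mol, allowing 2.1 kcal/mol, as far as that span reaches from the median; that margin is on the change of level alone. Worked on this step, -27.8 kcal/mol less 7.3 kcal/mol makes -35.1 kcal/mol, against -37.2 kcal/mol at B3LYP-D3(BJ)/def2-SVP; 2.1 kcal/mol apart, inside the margin; since the margin is the span's longer side, a step beyond the end nearer the median can still lie inside it.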